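`C[CH:8]=[CH2:9].C[NH:3][CH3:5]`

The bonds to be made and broken, H5-C9, H3-C8, C5-H5 and N3-H3, are all in this drawing: `C[CH:8]=[CH2:9].C[NH:3][CH3:5]>>C[N:3]=[CH2:5].C[CH2:8][CH3:9]`. The steps of one class all share one pattern of changing bonds between the same elements; in this step two carbon-hydrogen bonds form, a carbon-hydrogen bond breaks, a hydrogen-nitrogen bond breaks, a carbon-nitrogen single bond becomes a double bond and a carbon-carbon double bond becomes a single bond; the members are steps that start from two molecules, taken from a public data set and computed anew. Membership goes by the changing bonds and by which of them share an atom, not by what else the molecules bear; the largest member has 10 non-hydrogen atoms. One molecule is propene. Its double bond runs between C8 and C9: C8 is the inner carbon, carrying a methyl group and one hydrogen, and C9 is the end carbon, a methylene with two hydrogens. The other molecule is dimethylamine. Its nitrogen, N3, carries H3 and two methyl groups, and one of those methyl groups is C5, with H5 among its three hydrogens. Both hydrogens that change partners come from the amine, from the neighbouring atoms N3 and C5. H3 passes from N3 to C8, so N3-H3 breaks and H3-C8 forms. H5 passes from C5 to C9, so C5-H5 breaks and H5-C9 forms. At the saddle point the reacting atoms N3, H3, C8, C9, H5 and C5 make a ring of six atoms. C5-N3 rises to a double bond and C8-C9 drops to a single bond. The products are an imine, whose N3 now bears a methyl group and no hydrogen and whose C5 bears two hydrogens, and propane, with two hydrogens on C8 and three on C9. Barriers from the separated molecules, in electronic energy, in the gas phase, on geometries optimised at B3LYP-D3(BJ)/def2-SVP. -5.2 kcal/mol: by so much this step's barrier moves from B3LYP/def2-SVP, 41.1 kcal/mol, to B3LYP-D3(BJ)/def2-SVP, 35.9 kcal/mol. Among the 62 steps of its class computed alike the median move is -5.6 kcal/mol; between -6.9 kcal/mol and -4.6 kcal/mol lie eight of ten: this step lies inside that span. Take the barrier at B3LYP/def2-SVP of a next step computed alike and add the median of its class; the barrier at B3LYP-D3(BJ)/def2-SVP should lie within 1.3 kcal/mol of that: the sum lay that near in eight of ten or more of the steps counted. Left as it stands, this step's 41.1 kcal/mol at B3LYP/def2-SVP lies 5.2 kcal/mol from its barrier at B3LYP-D3(BJ)/def2-SVP; with the median added the sum reads 35.5 kcal/mol and misses by 0.4 kcal/mol: within the allowance. The 62 steps counted include this step.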